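The tert-butyl member: `CC(C)(C)[C:3]#[N+:1][CH2-:9].C[C:8]#[CH:5]>>CC(C)(C)[C:3]1=[N:1][CH2:9][CH:5]=[C:8]1C`. The methyl member: `C[C:3]#[N+:1][CH2-:9].C[C:8]#[CH:5]>>C[C:3]1=[N:1][CH2:9][CH:5]=[C:8]1C`. Read from left to right, both reactions drawn here are of one class: each is a 1,3-dipolar cycloaddition of a nitrile ylide to an alkyne.

Same in both: the alkyne is propyne, with C8 carrying a methyl group and C5 the terminal carbon with its hydrogen. The other partner has the same core in both, a nitrile ylide, drawn with a triple bond between C3 and N1, the positive charge on N1 and the negative charge on the methylene carbon C9. Two bonds form, with the same labels in both members: C3-C8 and C9-C5. None breaks as drawn. C8-C5 drops to a double bond, and the carbon-nitrogen triple bond of the ylide becomes a double bond between C3 and N1. The one group that is changed is the substituent on C3: tert-butyl in the tert-butyl member, methyl in the methyl member. It sits directly on an atom that gains a bond. Each product is a neutral five-membered ring of C3, N1, C9, C5 and C8. In it, C9 is a methylene carbon between N1 and C5, and C5 keeps its hydrogen. The tert-butyl member's product has tert-butyl on C3, next to the methyl on C8; the methyl member's product has a methyl group on each of these two ring carbons.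

Two barriers that lie 1.0 kcal/mol or less apart count as too close to call; both kinds of energy are computed on one set of geometries, optimised at B3LYP-D3(BJ)/def2-SVP, with the harmonic frequencies from there; the level and the medium stay the same throughout: B3LYP-D3(BJ)/def2-SVP, in the gas phase; the zero of both barriers is the separated molecules; a free energy here means 298.15 K and an ideal gas at 1 atm for every molecule; at the saddle point the two molecules move as one: of two molecules' translation and rotation only one molecule's is left, and the free energy counts that loss where the electronic energy does not. The tert-butyl member's barrier stands at 6.8 kcal/mol and the methyl member's at 7.2 kcal/mol in electronic energy: the two lie 0.4 kcal/mol apart, too close to call. In free energy the barrier is 19.4 kcal/mol for the tert-butyl member and 18.3 kcal/mol for the methyl member, a gap of 1.1 kcal/mol with the methyl member as the lower. With the change of the kind of energy the tert-butyl member's barrier moves by +12.6 kcal/mol and the methyl member's by +11.1 kcal/mol; taken as the methyl member's barrier less the tert-butyl member's, the gap is +0.4 kcal/mol in electronic energy and -1.1 kcal/mol in free energy, a move of 1.5 kcal/mol. For the 164 pairs counted in this class, which 191 reactions make up, by size, the median move is 12.4 kcal/mol for a barrier and 0.5 kcal/mol for a gap, and eight gaps of ten move by 1.1 kcal/mol or less; 113 of the pairs have a gap that is called in electronic energy: in free energy the order is kept in 100 of these, turned round in 1 and too close to call in 12; this pair is one of those counted. As for a further pair of this class, the gap in electronic energy stands for the gap in free energy, give or take 1.1 kcal/mol in eight cases of ten; a single barrier is another matter: its median move, 12.4 kcal/mol, is at least twice the gap's, 0.5 kcal/mol; none of these numbers says how accurate the harmonic treatment is. The gap of this pair moves by 1.5 kcal/mol, which lies beyond the 1.1 kcal/mol that covers eight cases of ten; in electronic energy the two are too close to call; in free energy the methyl member has the lower barrier.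

How often such an estimate holds was counted on some computed cases of the class; for further cases it may hold less often.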